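`c1csc([C:9]#[N+:7][O-:5])c1.CC(C)N(C)[C:4]#[N:3]`

Let us trace the ring on the board: C9, N7, O5, C4 and N3, five atoms, with the bonds changing around them. The step as drawn is `c1csc([C:9]#[N+:7][O-:5])c1.CC(C)N(C)[C:4]#[N:3]>>CC(C)N(C)[c:4]1[o:5][n:7][c:9](-c2cccs2)[n:3]1`. The step drawn here, read from left to right, is a 1,3-dipolar cycloaddition of a nitrile oxide to a cyano group. In the left-hand molecule, C9 carries the thiophene ring and a triple bond to N7, and N7 holds O5. In the right-hand molecule, C4 carries the amino nitrogen with its methyl and isopropyl groups and a triple bond to N3. C9-N3 forms and O5-C4 forms, so a new ring closes.

How high is the saddle point on the way to that ring? And when we quote its height, which number do we mean? We start by fixing our terms: unless something else is named, an energy here is an electronic energy at ωB97M-V/def2-TZVP on geometries from B3LYP-D3(BJ)/def2-SVP in the gas phase and a barrier is counted from the separated molecules. On those terms the calculation gives a barrier of 12.1 kcal/mol in electronic energy above the separated molecules at ωB97M-V/def2-TZVP//B3LYP-D3(BJ)/def2-SVP in the gas phase.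

Now we go through the kinds of energy, one at a time. Zero-point energy is the energy of vibration that a molecule retains at absolute zero. Next on the board comes a barrier of 12.6 kcal/mol in electronic energy with zero-point energy above the separated molecules at ωB97M-V/def2-TZVP//B3LYP-D3(BJ)/def2-SVP in the gas phase. As a shift, at B3LYP-D3(BJ)/def2-SVP in the gas phase, electronic energy with zero-point energy in place of electronic energy moves the barrier, counted from the separated molecules, by 0.5 kcal/mol: the two values count as about the same. Enthalpy is the next kind, and we write a barrier of 12.4 kcal/mol in enthalpy above the separated molecules at ωB97M-V/def2-TZVP//B3LYP-D3(BJ)/def2-SVP in the gas phase. Seen as a shift, at B3LYP-D3(BJ)/def2-SVP in the gas phase, enthalpy in place of electronic energy moves the barrier, counted from the separated molecules, by 0.3 kcal/mol: the two values count as about the same.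

Free energy is our next entry, with a barrier of 24.5 kcal/mol in free energy (harmonic, 1 atm) above the separated molecules at ωB97M-V/def2-TZVP//B3LYP-D3(BJ)/def2-SVP in the gas phase. In shift form, at B3LYP-D3(BJ)/def2-SVP in the gas phase, free energy (harmonic, 1 atm) in place of electronic energy raises the barrier, counted from the separated molecules, by 12.4 kcal/mol. Then we treat the low modes differently, and the board shows a barrier of 26.1 kcal/mol in free energy (low modes after Grimme, 1 atm) above the separated molecules at ωB97M-V/def2-TZVP//B3LYP-D3(BJ)/def2-SVP in the gas phase. For that treatment, at B3LYP-D3(BJ)/def2-SVP in the gas phase, free energy (low modes after Grimme, 1 atm) in place of electronic energy raises the barrier, counted from the separated molecules, by 14.0 kcal/mol. The standard state is the last setting, and there we have a barrier of 22.6 kcal/mol in free energy (harmonic, 1 M) above the separated molecules at ωB97M-V/def2-TZVP//B3LYP-D3(BJ)/def2-SVP in the gas phase and a barrier of 24.2 kcal/mol in free energy (low modes after Grimme, 1 M) above the separated molecules at ωB97M-V/def2-TZVP//B3LYP-D3(BJ)/def2-SVP in the gas phase.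

What happens if we keep the geometries and vary the level? Here one set of structures, the saddle point and the minima on both sides as optimised at B3LYP-D3(BJ)/def2-SVP, gives a barrier in electronic energy above the separated molecules in the gas phase of 8.2 kcal/mol at B3LYP-D3(BJ)/def2-SVP, 7.4 kcal/mol at B3LYP-D3(BJ)/6-31G(d), 13.6 kcal/mol at M06-2X/6-311+G(d,p), 15.1 kcal/mol at M06-2X/def2-TZVP and 12.1 kcal/mol at ωB97M-V/def2-TZVP. Against the geometry's own level, in electronic energy in the gas phase, the change from B3LYP-D3(BJ)/def2-SVP to B3LYP-D3(BJ)/6-31G(d)//B3LYP-D3(BJ)/def2-SVP moves the barrier, counted from the separated molecules, by 0.8 kcal/mol: the two values count as about the same. Against that same reference, in electronic energy in the gas phase, the change from B3LYP-D3(BJ)/def2-SVP to M06-2X/6-311+G(d,p)//B3LYP-D3(BJ)/def2-SVP raises the barrier, counted from the separated molecules, by 5.4 kcal/mol. The last comparison of this kind is that in electronic energy in the gas phase, the change from B3LYP-D3(BJ)/def2-SVP to M06-2X/def2-TZVP//B3LYP-D3(BJ)/def2-SVP raises the barrier, counted from the separated molecules, by 6.9 kcal/mol.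

Last come the continuum solvents, taken one solvent at a time. For the polar entry on our board, at B3LYP-D3(BJ)/def2-SVP, in electronic energy, a conductor-like polarizable continuum model of acetonitrile in place of the gas phase raises the barrier, counted from the separated molecules, by 5.3 kcal/mol. With its second model, at B3LYP-D3(BJ)/def2-SVP, in electronic energy, the SMD (solvation model based on density) continuum model of acetonitrile in place of the gas phase raises the barrier, counted from the separated molecules, by 5.3 kcal/mol. We turn to the other solvent, where at B3LYP-D3(BJ)/def2-SVP, in electronic energy, a conductor-like polarizable continuum model of toluene in place of the gas phase raises the barrier, counted from the separated molecules, by 2.8 kcal/mol. With the second model again, at B3LYP-D3(BJ)/def2-SVP, in electronic energy, the SMD (solvation model based on density) continuum model of toluene in place of the gas phase raises the barrier, counted from the separated molecules, by 3.3 kcal/mol.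

Where does the step lead?

The path ends with a reaction energy that comes to -59.1 kcal/mol in electronic energy between the minima at the two ends of the path at ωB97M-V/def2-TZVP//B3LYP-D3(BJ)/def2-SVP in the gas phase. We also note a reaction energy that comes to -50.9 kcal/mol in electronic energy between the minima at the two ends of the path at B3LYP-D3(BJ)/def2-SVP in the gas phase.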